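On seeing `CO[C:3]1=[CH:4][C@@H:7]2[CH:9]=[CH:5][C@@:6]1(C)[C:1](=O)[O:2]2>>CO[c:3]1[c:6](C)[cH:5][cH:9][cH:7][cH:4]1.O=[C:1]=[O:2]`, the forecaster thought first of the bridge made of C1 and O2, which should leave as carbon dioxide. The step drawn here, read from left to right, is a retro-Diels-Alder loss of carbon dioxide from the bicyclic adduct of a 2-pyrone and an alkyne. In `CO[C:3]1=[CH:4][C@@H:7]2[CH:9]=[CH:5][C@@:6]1(C)[C:1](=O)[O:2]2` the carbocycle runs through C3, C4, C7, C9, C5 and C6, and C3-C4 and C5-C9 are drawn as double bonds. C3 bears the methoxy group, C6 is quaternary and bears a methyl group, and C7 bears a hydrogen. The bridge reaches C6 through the carbonyl carbon C1 and reaches C7 through O2. The bonds that break are C6-C1 and C7-O2, and the products are `COc1ccccc1C` and `O=C=O`.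

The forecaster reasoned that the two bonds would break out of step. It reasoned that positive character would develop at C7 as C7-O2 lengthened. The forecaster thought that this charge would spread over C4 and C3 onto the methoxy oxygen, so that C7-O2 should lead. The forecaster reasoned that cleavage of C6-C1 would build partial negative character on the ring fragment. The forecaster judged that the methoxy-substituted ring would not welcome this charge, so that C6-C1 should lag. From the structures one would then expect C7-O2 to be clearly the longer of the two at the transition state. The forecaster pictured C1 still fairly close to C6 and O2 well on its way out. The forecaster thought that the gain of the benzene ring would lower the barrier well below that of a comparable cleavage without such a gain. The forecaster assumed that a bicyclic framework with a quaternary carbon would still resist. The forecaster judged that the barrier would come from the balance of these two effects. The forecaster concluded that the uneven breaking and the large release of free energy would make the transition state central.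

Geometry comes next. The path opens with C6-C1 measuring 1.56 Å at the reactant end of the path. In the optimised transition state the calculation has C6-C1 measuring 1.75 Å at the transition state. The forecast of 1.95 Å for C6-C1 came out 0.20 Å too long. The other breaking bond enters the path as C7-O2 measuring 1.47 Å at the reactant end of the path, and the optimised structure shows C7-O2 measuring 1.92 Å at the transition state. The forecast of 2.20 Å for C7-O2 came out 0.28 Å too long.

The height of the step is the next question. Unless something else is named, an energy here is a free energy (low modes after Grimme, 1 atm) at ωB97M-V/def2-TZVP on geometries from B3LYP-D3(BJ)/def2-SVP in the gas phase, and a barrier is counted from the reactant at its lowest located minimum. The climb comes out as a barrier of 15.4 kcal/mol in free energy (low modes after Grimme, 1 atm) above the reactant at its lowest located minimum at ωB97M-V/def2-TZVP//B3LYP-D3(BJ)/def2-SVP in the gas phase. The blind forecast of 28.0 kcal/mol for the barrier in free energy (low modes after Grimme, 1 atm) above the reactant at its lowest located minimum at ωB97M-V/def2-TZVP//B3LYP-D3(BJ)/def2-SVP in the gas phase came out 12.6 kcal/mol too high.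

How far have the bonds come at the top of that climb? By bond order is meant the Wiberg bond order in the IAO basis, by charge the IAO charge, at B3LYP-D3(BJ)/def2-SVP. The bridge bonds to the ring appear as C6-C1 with a bond order of 0.66 at the transition state and C7-O2 with a bond order of 0.44. Around the ring the calculation has C5-C9 with a bond order of 1.76, C3-C4 with a bond order of 1.55 and C7-C4 with a bond order of 1.21. Within the departing unit stands O2-C1 with a bond order of 1.40. Along the path the bonds change in one stage. As for the sequence, along the path C7-O2 changes before C6-C1. C6-C1 has covered 25% of the way to its product bond order at the transition state, and C7-O2 has covered 49% of the way to its product bond order. The two breaking bonds have made 37% of their change in bond order on average. The blind forecast that the transition state would be central does not hold: this is an early transition state.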